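`O=[C:5]1[CH2:8][CH2:1][C@@H:7]1c1ccncc1`

Which of the bonds C8-C1, C7-C5, C8-C5 and C1-C7 have to be broken, and which made double, in `O=[C:5]1[CH2:8][CH2:1][C@@H:7]1c1ccncc1>>O=[C:5]=[CH2:8].c1cc([CH:7]=[CH2:1])ccn1`? The step drawn here, read from left to right, is a [2+2] cycloreversion of a cyclobutanone to a ketene and an alkene.

What is the reactant? The cyclobutanone `O=[C:5]1[CH2:8][CH2:1][C@@H:7]1c1ccncc1` is a four-membered ring of carbon atoms, running C5, C8, C1, C7 and back to C5. C5 is the carbonyl carbon. C8 and C1 are methylene groups. C7 carries one hydrogen and a pyridine ring, joined through the ring carbon opposite the nitrogen, and it is the one stereocentre of the molecule as drawn.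

Which bonds are lost? Two bonds break, C8-C1 and C7-C5. They are opposite sides of the four-membered ring, and with both gone the ring is open and one molecule has become two. No bond forms between atoms that were apart in the reactant.

What is new in the products? C8-C5 rises to a double bond, and that gives the ketene `[CH2:8]=[C:5]=O`: C5 now bears its oxygen and C8 by two double bonds, and C8 is a methylene end. C1-C7 rises to a double bond, and that gives the alkene `[CH2:1]=[CH:7]c1ccncc1`: C7 bears its hydrogen and the pyridine ring, C1 is a methylene end, and C7 is no longer a stereocentre.

Does the pyridine ring take part in the bond changes? None of its bonds stands among the four that change, and its nitrogen bears no formal charge on either side of the drawn reaction.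

Electronic energies in the gas phase, barriers from the reactant at its lowest located minimum; both levels on geometries from B3LYP-D3(BJ)/def2-SVP.

53.8 kcal/mol at B3LYP/def2-SVP, 53.0 kcal/mol at B3LYP-D3(BJ)/def2-SVP: this step's barrier moves by -0.8 kcal/mol between the two. For that change the class's median is -0.8 kcal/mol over 43 steps computed alike; eight of ten lie between -1.3 kcal/mol and -0.3 kcal/mol; this step lies inside that span. In eight of ten or more of these steps the class's median, added to the barrier at B3LYP/def2-SVP, gave the barrier at B3LYP-D3(BJ)/def2-SVP to within 0.5 kcal/mol: on a next step of the class computed alike allow for that much. For this step too the sum came within the allowance: 53.0 kcal/mol, 0.0 kcal/mol from its barrier at B3LYP-D3(BJ)/def2-SVP; with nothing added the two barriers lie 0.8 kcal/mol apart; this step is one of the 43 steps counted.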